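The bond to make in `Cc1ccc([C:4]#[N+:6][C-:9](C)[CH:2]=[CH2:1])cc1>>Cc1ccc([C:4]2=[N:6][C:9](C)=[CH:2][CH2:1]2)cc1` is C4-C1, and the drawing breaks none. C2-C1 drops to a single bond, C4-N6 drops from a triple to a double bond, and C9-C2 rises to a double bond. The product holds a five-membered ring.

As drawn, from left to right, this step is a 1,5-electrocyclisation of a C-vinyl nitrile ylide.

What sits on the reacting atoms? C4 carries a para-methylphenyl group and C9 carries a methyl group. C1 is a methylene end, joined through C2 to C9. N6 stands between C4 and C9, and the drawing puts the formal positive charge on N6 and the formal negative charge on C9.

How far apart are the two ends when the system stands at its saddle point, and how far has the new bond come there? By bond order is meant the Wiberg bond order in the IAO basis, by charge the IAO charge. The optimised structure has C4-C1 at 2.45 Å at the transition state, and the closed ring has C4-C1 at 1.52 Å at the product end of the path. The saddle point also shows C4-C1 with a bond order of 0.32 at the transition state. In the calculation, C4-C1 has made 25% of its change in bond order. This is an early transition state.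

What has happened by then along the chain of atoms that runs from N6 to C1? The same structure shows C9-C2 with a bond order of 1.32 at the transition state and C2-C1 with a bond order of 1.58. Next to them stands C9-N6 with a bond order of 1.38.

The formal charges stand on N6 and C9, the atoms between the two ends. What charge do the ends themselves carry, then, and does it shift on the way to the saddle point? For the aryl-bearing end, the calculation sets C4 with a charge of -0.07 e at the reactant end of the path beside C4 with a charge of 0.02 e at the transition state. For the methylene end, it sets C1 with a charge of -0.31 e at the reactant end of the path beside C1 with a charge of -0.32 e at the transition state.

What shape does the path take, how high is the climb, and where does the step end? The path runs in one stage. The setting, unless another is named: electronic energy, B3LYP-D3(BJ)/def2-SVP, the gas phase, with a barrier measured from the minimum at the reactant end of the path. The climb comes out as a 10.2 kcal/mol barrier above the minimum at the reactant end of the path, in electronic energy at B3LYP-D3(BJ)/def2-SVP in the gas phase. For the whole step, the calculation arrives at a -45.1 kcal/mol reaction energy between the minima at the two ends of the path, in electronic energy at B3LYP-D3(BJ)/def2-SVP in the gas phase. This step's reaction energy is better taken from ωB97M-V/def2-TZVP, which on the same geometries gives -53.0 kcal/mol.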